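As drawn, `C=CC[N+:5](=[CH2:2])[O-:3]` carries an allyl group on N5, a formal positive charge on that nitrogen and a formal negative charge on O3, while C2 is an unsubstituted methylene end. Its partner `[CH2:6]=[CH2:1]` has nothing but hydrogen on C6 and C1. In the product `C=CC[N:5]1[CH2:2][CH2:6][CH2:1][O:3]1` the bonds C2-C6 and O3-C1 are new bonds, and a five-membered ring has closed. C2-N5 drops to a single bond, and so does C6-C1.

From the structures one would expect both ends of the three-atom unit to be open to approach. The forecaster reasoned that the allyl group should be a spectator. It thought that the alkene would offer no orbital bias toward a quick reaction, and it expected a barrier of the kind usual for an unadorned pair of this type. The forecaster argued that two pi bonds would be exchanged for two sigma bonds, so the ring closure should release a good deal of energy.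

Before any value is quoted the convention has to be fixed: what follows is electronic energy at ωB97M-V/def2-TZVP on geometries from B3LYP-D3(BJ)/def2-SVP in the gas phase wherever nothing else is named, with each barrier counted from the separated molecules. Across the levels applied to the same geometries, the barrier in electronic energy above the separated molecules in the gas phase, always with the saddle point and the minima on both sides as optimised at B3LYP-D3(BJ)/def2-SVP, comes to 6.7 kcal/mol at B3LYP-D3(BJ)/def2-SVP, 7.6 kcal/mol at M06-2X/6-31G(d), 5.2 kcal/mol at PBE0-D3(BJ)/def2-SVP and 11.6 kcal/mol at ωB97M-V/def2-TZVP. On the height of the saddle point: the blind forecast of 13.0 kcal/mol for the barrier in electronic energy above the separated molecules at ωB97M-V/def2-TZVP//B3LYP-D3(BJ)/def2-SVP in the gas phase lies 1.4 kcal/mol over the calculated value and counts as a hit.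

The starting point of the count is the next setting to consider. The two molecules form a complex on the way to the saddle point, and from there the calculation finds a 14.7 kcal/mol barrier in electronic energy above the complex of the two partners at ωB97M-V/def2-TZVP//B3LYP-D3(BJ)/def2-SVP in the gas phase. At the level of the geometries, counted from the complex of the two partners the barrier in electronic energy at B3LYP-D3(BJ)/def2-SVP in the gas phase is 4.9 kcal/mol higher than counted from the separated molecules. One caution: in a basis of this size each partner borrows the other's basis functions once the two are close, which lowers the complex and the transition state by a few kcal/mol against the separated molecules (basis-set superposition).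

Two of the levels can be set against the geometry's own. For one of them, in electronic energy in the gas phase, the change from B3LYP-D3(BJ)/def2-SVP to M06-2X/6-31G(d)//B3LYP-D3(BJ)/def2-SVP moves the barrier, counted from the separated molecules, by 0.9 kcal/mol, which counts as about the same. For the other, in electronic energy in the gas phase, the change from B3LYP-D3(BJ)/def2-SVP to PBE0-D3(BJ)/def2-SVP//B3LYP-D3(BJ)/def2-SVP lowers the barrier, counted from the separated molecules, by 1.6 kcal/mol.

The medium is the remaining setting. With one continuum description, going from the gas phase to a conductor-like polarizable continuum model of acetonitrile at B3LYP-D3(BJ)/def2-SVP, in electronic energy, raises the barrier, counted from the separated molecules, by 2.4 kcal/mol. With the second description of the same solvent, going from the gas phase to the SMD (solvation model based on density) continuum model of acetonitrile at B3LYP-D3(BJ)/def2-SVP, in electronic energy, raises the barrier, counted from the separated molecules, by 1.3 kcal/mol. For the second solvent, going from the gas phase to a conductor-like polarizable continuum model of toluene at B3LYP-D3(BJ)/def2-SVP, in electronic energy, raises the barrier, counted from the separated molecules, by 1.3 kcal/mol, while going from the gas phase to the SMD (solvation model based on density) continuum model of toluene at B3LYP-D3(BJ)/def2-SVP, in electronic energy, moves the barrier, counted from the separated molecules, by 0.5 kcal/mol, which counts as about the same.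

There remains the balance between the two sides of the step, for which the computed result is a reaction energy in electronic energy between the separate, relaxed molecules of the two sides at ωB97M-V/def2-TZVP//B3LYP-D3(BJ)/def2-SVP in the gas phase that comes to -35.8 kcal/mol. The blind forecast of -36.0 kcal/mol for the reaction energy in electronic energy between the separate, relaxed molecules of the two sides at ωB97M-V/def2-TZVP//B3LYP-D3(BJ)/def2-SVP in the gas phase lies 0.2 kcal/mol under the calculated value and counts as a hit.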